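Two methyl groups stand beside the reacting atoms in `C[C:7]([CH:2]=[CH2:1])=[CH2:4].C[CH:5]=[S:6]>>C[C:7]1=[CH:2][CH2:1][S:6][C@@H:5](C)[CH2:4]1`: one on C7, which is bonded to the methylene end C4, and one on C5, the carbon bonded to S6.

As drawn, from left to right, this step is a hetero-Diels-Alder reaction of a diene with a thiocarbonyl compound.

Which bonds have to change? Two bonds form, C4-C5 and C1-S6. C5-S6, C4-C7 and C2-C1 each drop to a single bond, and C7-C2 rises to a double bond. The product holds a ring of six atoms: S6, C1, C2, C7, C4 and C5. At the transition state, on the exo path, the reacting atoms form a ring of six atoms.

How high should the climb be? The forecaster reasoned that the carbon-sulfur pi bond was weak and polarised, with a low-lying empty orbital. It thought that the large and soft sulfur would bond easily to a diene end. The methyl group on C7 should add electron richness to the diene. The forecaster concluded that the barrier would lie under that of an all-carbon reaction of comparable substitution.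

How far down should the step lead? The forecaster reasoned that two pi bonds would be traded for two new sigma bonds, one carbon-sulfur and one carbon-carbon. It expected that trade to pay well because the carbon-sulfur pi bond was weak. It thought that the trisubstituted alkene in the new ring would stabilise the product further.

Now the energies themselves. What follows is electronic energy at ωB97M-V/def2-TZVP on geometries from B3LYP-D3(BJ)/def2-SVP in the gas phase wherever nothing else is named, with each barrier counted from the separated molecules.

For the saddle point of this step, the calculation gives an 11.3 kcal/mol barrier in electronic energy above the separated molecules at ωB97M-V/def2-TZVP//B3LYP-D3(BJ)/def2-SVP in the gas phase. Concerning this height, the blind forecast of 11.0 kcal/mol for the barrier in electronic energy above the separated molecules at ωB97M-V/def2-TZVP//B3LYP-D3(BJ)/def2-SVP in the gas phase lies 0.3 kcal/mol under the calculated value and counts as a hit.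

From where can that climb be counted? A second count of the same saddle point yields a 12.5 kcal/mol barrier in electronic energy above the complex of the two partners at ωB97M-V/def2-TZVP//B3LYP-D3(BJ)/def2-SVP in the gas phase.

How far apart do the two zeros lie on the optimised structures? Counted from the complex of the two partners the barrier in electronic energy at B3LYP-D3(BJ)/def2-SVP in the gas phase is 2.6 kcal/mol higher than counted from the separated molecules. Keep basis-set superposition in mind: with a double-zeta basis, partners that sit close use each other's basis functions, so the complex and the saddle point both come out a few kcal/mol too low relative to the separated molecules.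

What do other functionals make of the same structures? The barrier in electronic energy above the separated molecules in the gas phase, always with the saddle point and the minima on both sides as optimised at B3LYP-D3(BJ)/def2-SVP, comes to 5.1 kcal/mol at B3LYP-D3(BJ)/def2-SVP, 9.0 kcal/mol at M06-2X/6-311+G(d,p), 12.5 kcal/mol at ωB97X-D/def2-TZVP and 11.3 kcal/mol at ωB97M-V/def2-TZVP. In electronic energy in the gas phase, the change from B3LYP-D3(BJ)/def2-SVP to M06-2X/6-311+G(d,p)//B3LYP-D3(BJ)/def2-SVP raises the barrier, counted from the separated molecules, by 3.9 kcal/mol. Likewise, in electronic energy in the gas phase, the change from B3LYP-D3(BJ)/def2-SVP to ωB97X-D/def2-TZVP//B3LYP-D3(BJ)/def2-SVP raises the barrier, counted from the separated molecules, by 7.4 kcal/mol.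

Where does the step lead? The step shows a reaction energy in electronic energy between the separate, relaxed molecules of the two sides at ωB97M-V/def2-TZVP//B3LYP-D3(BJ)/def2-SVP in the gas phase that comes to -43.7 kcal/mol. The blind forecast of -35.0 kcal/mol for the reaction energy in electronic energy between the separate, relaxed molecules of the two sides at ωB97M-V/def2-TZVP//B3LYP-D3(BJ)/def2-SVP in the gas phase lies 8.7 kcal/mol over the calculated value. The path has a reaction energy in electronic energy between the minima at the two ends of the path at ωB97M-V/def2-TZVP//B3LYP-D3(BJ)/def2-SVP in the gas phase that comes to -39.3 kcal/mol. The same path also has a reaction energy in electronic energy between the minima at the two ends of the path at B3LYP-D3(BJ)/def2-SVP in the gas phase that comes to -36.3 kcal/mol.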